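Student: For the step `COC(=O)C[C:2]#[N+:4][S-:8].C/[N:5]=[CH:9]/CC(F)(F)F>>COC(=O)C[C:2]1=[N:4][S:8][N:5](C)[C@@H:9]1CC(F)(F)F`, how high is the barrier, and how much does that number depend on the level of theory?

Tutor: Let us begin with the bonds. C2-C9 and S8-N5 have to be made, and those are the two new bonds of the step. Nothing in the drawing comes apart entirely, yet two existing bonds change. C9-N5, drawn double on the left, drops to a single bond, and C2-N4, drawn triple on the left, stands as a double bond on the right. Now look at the atoms themselves. C2 carries the methylene group that leads to the ester group, N4 bears the formal plus charge and S8 the formal minus charge. In the other partner, N5 carries a methyl group and C9 carries the methylene group attached to the trifluoromethyl group. The drawn product has a five-membered ring made of C2, N4, S8, N5 and C9.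

As drawn, from left to right, this step is a 1,3-dipolar cycloaddition of a nitrile sulfide to an imine. This way round is one of two ways in which these two partners could add; calculation alone does not settle which way such partners take in an experiment.

Two questions are open. How high is the saddle point between these two sides, and how far does that height differ from one level to the next? The saddle point and the minima on both sides were optimised at B3LYP-D3(BJ)/def2-SVP, and every other level here is a single point on those geometries. For the energies, unless something else is named, barriers are counted from the separated molecules and given in electronic energy, in the gas phase, at B3LYP-D3(BJ)/def2-SVP.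

Our starting value is a barrier that comes to 7.5 kcal/mol above the separated molecules, in electronic energy at B3LYP-D3(BJ)/def2-SVP in the gas phase. Across the whole step stands a -32.1 kcal/mol reaction energy between the separate, relaxed molecules of the two sides, in electronic energy at B3LYP-D3(BJ)/def2-SVP in the gas phase.

Let us change the basis set alone. What does B3LYP-D3(BJ)/6-31G(d) make of the same structures? The calculation gives a barrier that comes to 8.4 kcal/mol above the separated molecules, in electronic energy at B3LYP-D3(BJ)/6-31G(d)//B3LYP-D3(BJ)/def2-SVP in the gas phase. For the whole step, the value is a -31.5 kcal/mol reaction energy between the separate, relaxed molecules of the two sides, in electronic energy at B3LYP-D3(BJ)/6-31G(d)//B3LYP-D3(BJ)/def2-SVP in the gas phase. Set against B3LYP-D3(BJ)/def2-SVP, B3LYP-D3(BJ)/6-31G(d)//B3LYP-D3(BJ)/def2-SVP moves the barrier, counted from the separated molecules, by 0.9 kcal/mol: the two values count as about the same; both barriers are in electronic energy in the gas phase.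

Next comes a different name altogether, PBE0-D3(BJ)/def2-TZVP. What are its two values? The saddle point comes out with a barrier that comes to 11.6 kcal/mol above the separated molecules, in electronic energy at PBE0-D3(BJ)/def2-TZVP//B3LYP-D3(BJ)/def2-SVP in the gas phase. The two sides are separated by a -38.6 kcal/mol reaction energy between the separate, relaxed molecules of the two sides, in electronic energy at PBE0-D3(BJ)/def2-TZVP//B3LYP-D3(BJ)/def2-SVP in the gas phase. Set against B3LYP-D3(BJ)/def2-SVP, PBE0-D3(BJ)/def2-TZVP//B3LYP-D3(BJ)/def2-SVP raises the barrier, counted from the separated molecules, by 4.1 kcal/mol; both barriers are in electronic energy in the gas phase.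

What about ωB97M-V/def2-TZVP, which has the same basis set as the level we just met? Here we find a barrier that comes to 14.1 kcal/mol above the separated molecules, in electronic energy at ωB97M-V/def2-TZVP//B3LYP-D3(BJ)/def2-SVP in the gas phase. The step as a whole has a -40.3 kcal/mol reaction energy between the separate, relaxed molecules of the two sides, in electronic energy at ωB97M-V/def2-TZVP//B3LYP-D3(BJ)/def2-SVP in the gas phase. Set against B3LYP-D3(BJ)/def2-SVP, ωB97M-V/def2-TZVP//B3LYP-D3(BJ)/def2-SVP raises the barrier, counted from the separated molecules, by 6.6 kcal/mol; both barriers are in electronic energy in the gas phase.

One level remains, ωB97X-D/6-311+G(d,p). Its single point on the saddle point yields a barrier that comes to 15.3 kcal/mol above the separated molecules, in electronic energy at ωB97X-D/6-311+G(d,p)//B3LYP-D3(BJ)/def2-SVP in the gas phase. Between the two sides it places a -34.6 kcal/mol reaction energy between the separate, relaxed molecules of the two sides, in electronic energy at ωB97X-D/6-311+G(d,p)//B3LYP-D3(BJ)/def2-SVP in the gas phase. Set against B3LYP-D3(BJ)/def2-SVP, ωB97X-D/6-311+G(d,p)//B3LYP-D3(BJ)/def2-SVP raises the barrier, counted from the separated molecules, by 7.8 kcal/mol; both barriers are in electronic energy in the gas phase.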